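`O=[S:9]1(=O)[CH2:3][C:4](c2ccco2)=[CH:1][C@H:7]1c1ccccc1>>O=[S:9]=O.c1ccc(/[CH:7]=[CH:1]/[C:4](c2ccco2)=[CH2:3])cc1`

`O=[S:9]1(=O)[CH2:3][C:4](F)=[CH:1][C@@H:7]1c1ccccc1>>O=[S:9]=O.F[C:4](=[CH2:3])/[CH:1]=[CH:7]/c1ccccc1`

Read from left to right, both reactions drawn here are of one class: each is a cheletropic loss of sulfur dioxide from a 3-sulfolene to a diene.

Both reactions share one ring and one set of bond changes. In the 2-furyl member and in the fluoro member alike, the reactant is a five-membered ring of S9, C3, C4, C1 and C7. S9 carries two oxygen atoms, each drawn with a double bond. C3 is a methylene carbon, C1 bears one hydrogen and is joined to C4 by the ring's carbon-carbon double bond, and C7 bears one hydrogen and a phenyl group. Two bonds break, C3-S9 and C7-S9, and no new bond forms. Within the carbon chain, C3-C4 rises to a double bond, C1-C7 rises to a double bond, and C4-C1 drops to a single bond. The one group that is changed sits on C4. The 2-furyl member has a furan ring there, joined through the ring carbon next to its oxygen, and the fluoro member has a fluorine atom. C4 holds no bond to S9; it stands next to C3, an atom that gives up its bond to S9, and two bonds away from C7. Each reaction yields sulfur dioxide, made up of S9 and its two oxygen atoms, and an open-chain diene. The chain of that diene runs from the methylene carbon C3 through C4 and C1 to C7, with the phenyl group on C7 and C4 drawn trans across C1-C7.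

Either member's barrier starts from the reactant at its lowest located minimum; each structure is the one optimised in the gas phase, with the solvent model added by a single-point calculation; the barriers are given in electronic energy, all of them at B3LYP-D3(BJ)/def2-SVP; gaps of 1.0 kcal/mol or less are left uncalled. In the gas phase, the 2-furyl member has a barrier of 15.9 kcal/mol and the fluoro member one of 14.6 kcal/mol, a gap of 1.3 kcal/mol with the fluoro member as the lower. The 2-furyl member comes to a barrier of 15.7 kcal/mol in a conductor-like polarizable continuum model of toluene, the fluoro member to one of 14.7 kcal/mol: 1.0 kcal/mol apart, and so too close to call. Set against the gas phase, the conductor-like model of toluene moves the 2-furyl member's barrier by -0.2 kcal/mol and the fluoro member's by +0.1 kcal/mol; taken as the fluoro member's barrier less the 2-furyl member's, the gap is -1.3 kcal/mol in the gas phase and -1.0 kcal/mol in the conductor-like model of toluene, a move of 0.3 kcal/mol. Among 397 counted pairs that 293 reactions of the class form, a single barrier moves by a median of 0.6 kcal/mol, the gap of a pair by a median of 0.4 kcal/mol, signs left aside; eight of ten gaps stay within 0.8 kcal/mol; counted over the 225 pairs whose gap is called in the gas phase: the same order in the conductor-like model of toluene in 197, the other order in none, too close to call in 28; the count takes in this pair too. Turning to a further pair of the class, the estimate of the gap in the conductor-like model of toluene is the gap in the gas phase, to within 0.8 kcal/mol in eight cases of ten; a barrier by itself moves by 0.6 kcal/mol in the median, more than a gap (0.4 kcal/mol) but less than twice as far; the 0.8 kcal/mol comes from the spread of the gaps' moves and says nothing of the error of the continuum model. With 0.3 kcal/mol, the move of this pair's gap lies within the allowance of 0.8 kcal/mol; the fluoro member has the lower barrier in the gas phase; in the conductor-like model of toluene the two are too close to call.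

How often such an estimate holds was counted on some computed cases of the class; for further cases it may hold less often.

On the same geometries the more reliable ωB97M-V/def2-TZVP gives gas-phase barriers of 30.0 kcal/mol for the 2-furyl member and 28.0 kcal/mol for the fluoro member.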